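In `CC(=O)Oc1cc[c:3]([O:7]/[C:8](C)=[N:5]/C)cc1>>CC(=O)Oc1cc[c:3]([N:5](C)[C:8](C)=[O:7])cc1`, the bond C3-N5 has to be made and the bond C3-O7 has to be broken. That is one bond formed and one bond lost, and you can find both by reading the labels on the two sides of the arrow. What is C3? It is a carbon of the benzene ring, and on the left it carries the oxygen O7. Now walk outward from that oxygen: O7 is bonded to C8, and C8 carries a methyl group and a double bond to N5, which bears a methyl group of its own. So the left side holds a chain of three atoms, O7, C8 and N5, with the ring on the oxygen end. Now look at the right side. The ring stands on the nitrogen end of the same chain, and the chain itself is still in one piece. N5 has three single bonds there, to C3, to C8 and to its methyl group.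

What happens to the two bonds inside the chain? Both survive, with their orders exchanged. O7-C8 rises to a double bond, and C8-N5 drops to a single bond, so C8 ends up as the carbonyl carbon of an amide. And the rest of the molecule? The carbon opposite C3 in the ring carries an acetoxy group, drawn identically on both sides of the arrow, so none of its bonds changes. The two methyl groups stay where they are as well. You are left with four changes at four atoms, C3, O7, C8 and N5, and all four belong to the same step. Notice what this asks of C3: one ring carbon trades its oxygen neighbour for a nitrogen neighbour, and the two neighbours are joined through C8. How high is the climb for that exchange?

Each number in a solvent rests on single points at the gas-phase geometries, in electronic energy at B3LYP-D3(BJ)/def2-SVP, and is set against the gas phase; the barrier is counted from the minimum at the reactant end of the path; up to 0.5 kcal/mol counts as about the same. For this step, the calculation gives a barrier of 40.9 kcal/mol in the gas phase. With the conductor-like model, acetonitrile lowers the barrier by 3.1 kcal/mol; toluene lowers it by 1.7 kcal/mol. With SMD, acetonitrile lowers the barrier by 3.4 kcal/mol; toluene lowers it by 2.1 kcal/mol. Which of the two continuum models is used, the conductor-like one or SMD, moves the barrier by no more than 0.5 kcal/mol for either solvent. Charges are IAO charges. The labelled atoms are, as drawn, the ring carbon C3, the oxygen O7, the nitrogen N5 and the carbon C8 between them, and at these atoms C3-N5 forms, C3-O7 breaks, O7-C8 rises to a double bond and C8-N5 drops to a single bond. At the transition state the labelled atoms bear about as much charge, signs aside, as at the reactant end of the path. In every 100 steps computed alike whose labelled atoms bear about as much charge, signs aside, at the transition state, acetonitrile in the conductor-like model lowers the barrier in 46, raises it in 18 and leaves it about the same in 36: this step belongs to the 46 with the lower barrier; in SMD acetonitrile lowers this step's barrier.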